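`[H]/[N:7]=[CH:9]\O.C[C:6](=O)[OH:3]`

Four atoms, N7, C6, O3 and C9, make up the ring of reacting atoms at the saddle point of `[H]/[N:7]=[CH:9]\O.C[C:6](=O)[OH:3]>>C[C:6](=O)[NH:7][CH:9](O)[OH:3]`. In the imidic acid `[H]/[N:7]=[CH:9]\O`, N7 is doubly bonded to C9, which also carries a hydroxyl group. In acetic acid `C[C:6](=O)[OH:3]`, the carbonyl carbon C6 holds the hydroxyl oxygen O3. The product `C[C:6](=O)[NH:7][CH:9](O)[OH:3]` is read against these two structures. N7-C6 forms. C9-O3 forms. C6-O3 breaks. C9-N7 drops to a single bond. The hydroxyl group of the acid thus ends on C9, next to the one already there, while the acetyl group ends on N7. O3 keeps its hydrogen throughout, as does N7, and no bond to hydrogen changes in the drawn structures.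

Two questions are open. How high does the saddle point of this four-atom exchange lie above the two molecules? And how much does that height move when the same structures are evaluated with another functional and basis set? One convention is needed for the energies: what follows is electronic energy at B3LYP-D3(BJ)/def2-SVP in the gas phase wherever nothing else is named, with each barrier counted from the separated molecules. For the geometry's own level the calculation gives a 44.7 kcal/mol barrier in electronic energy above the separated molecules at B3LYP-D3(BJ)/def2-SVP in the gas phase. The same functional and basis set come next, now in the variant that lacks the added term, and the calculation gives a 49.1 kcal/mol barrier in electronic energy above the separated molecules at B3LYP/def2-SVP//B3LYP-D3(BJ)/def2-SVP in the gas phase. As for the change in level, going from B3LYP-D3(BJ)/def2-SVP to B3LYP/def2-SVP//B3LYP-D3(BJ)/def2-SVP, in electronic energy in the gas phase, raises the barrier, counted from the separated molecules, by 4.3 kcal/mol. Then both functional and basis set are changed, and the calculation gives a 47.2 kcal/mol barrier in electronic energy above the separated molecules at ωB97M-V/def2-TZVP//B3LYP-D3(BJ)/def2-SVP in the gas phase. Against the geometry's own level, going from B3LYP-D3(BJ)/def2-SVP to ωB97M-V/def2-TZVP//B3LYP-D3(BJ)/def2-SVP, in electronic energy in the gas phase, raises the barrier, counted from the separated molecules, by 2.5 kcal/mol.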